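The forecaster thought at once of a carbon-hydrogen bond adding across a carbon-nitrogen triple bond within one molecule. The structures themselves show what has to change. The reactant `[H]/N=C(/O[CH2:9]C)[C:8]#[N:5]` carries an ethoxy group and a cyano group on the same imine carbon. In the product `[H]/N=C1/O[C@H:9](C)/[C:8]1=[N:5]\[H]` a ring of four atoms is closed, made of the oxygen, the imine carbon, C8 and C9. Between the two drawings C9-C8 forms, N5-H9 forms and C9-H9 breaks, and the triple bond C8-N5 drops to a double bond. The reacting atoms C9, H9, N5 and C8 themselves make up a ring of four atoms at the transition state.

On the height of the barrier, the forecaster reasoned that a hydrogen transfer within four centres would give poor orbital overlap. It reasoned that the bond from C9 to its hydrogen should get only slight help from the neighbouring oxygen and methyl group. The forecaster judged the cyano group a reluctant partner, since its triple bond was thought to be strong and its nitrogen lone pair was expected to be turned from the incoming hydrogen. The forecaster argued that some polarisation through the imine would keep the barrier from being worse than it guessed. On the position of the transition state, the forecaster pictured a product that would be costly to make. It reasoned that a saddle point for such a step should look like the closed ring. The carbon-carbon distance was therefore expected to be drawn in from a nonbonded separation, and the new bond from nitrogen to hydrogen was expected to be largely made.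

Bond orders (Wiberg, IAO basis) and IAO charges are ours, at B3LYP-D3(BJ)/def2-SVP on the geometries of the data set of Grambow, Pattanaik and Green, as is any energy named at that level. The saddle point and the energies at ωB97X-D3/def2-TZVP are that set's own: electronic energies in the gas phase, each side as the set optimised it. The set checked that the motion of the imaginary mode fits the bonds that change, and it reports no path followed down from the saddle point.

The geometry comes before the energies. The saddle point shows 1.95 Å for C9-C8 and 1.38 Å for N5-H9 and 1.70 Å for C9-H9 at the transition state. For reference, the reactant has C9-H9 at 1.09 Å in the reactant. The closed ring has C9-C8 at 1.52 Å in the product and N5-H9 at 1.02 Å. The bond orders describe the same picture in another currency. The calculation gives a bond order of 0.34 for C9-C8 at the transition state, a bond order of 0.24 for N5-H9 and a bond order of 0.13 for C9-H9. The former triple bond appears with a bond order of 2.15 for C8-N5. Expressed as shares of each bond's change: C9-H9 has made 86% of its change in bond order, whereas C9-C8 has made 35% of its change in bond order, and N5-H9 has made 26% of its change in bond order. By this measure, N5-H9 is less far along than the largely made bond that the forecaster expected. On the bond that breaks and the carbon-carbon bond: at the transition state, C9-C8 is less advanced than C9-H9. On the two bonds to hydrogen: C9-H9 is further along than N5-H9 at the transition state. As a single figure for the position of the saddle point, on average the three forming and breaking bonds stand at 49% of their change in bond order at the transition state.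

The charges on the migrating hydrogen and on its acceptor can be set side by side as well. The calculation gives 0.14 e on H9 in the reactant and -0.19 e on N5. At the saddle point it gives 0.38 e on H9 at the transition state and -0.35 e on N5.

Now the energies. The calculation gives a 99.3 kcal/mol barrier above the reactant. For the balance between the two sides it gives a 9.9 kcal/mol reaction energy. The back reaction has a reverse barrier of 89.5 kcal/mol above the product.

The verdicts can be taken item by item. On the new carbon-carbon bond: the blind forecast of 2.05 Å for C9-C8 at the transition state was 0.10 Å too long, which counts as a hit. On the new bond from nitrogen to hydrogen: the forecast of 1.35 Å for N5-H9 was 0.03 Å too short, which counts as a hit. On the position of the saddle point: the blind forecast that the transition state would be late does not hold: this is a central transition state. On the energy: the blind forecast of 78.0 kcal/mol for the barrier was 21.3 kcal/mol too low.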